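The forecaster thought first of an insertion when it saw a four-membered cyclic ketone beside a ketene. What has to be known before anything else is who is who: partner A is `O=[C:6]1CN[CH2:5]1`, which bears C5 and C6, and partner B is `C=[C:7]=[O:2]`, which bears O2 and C7. The whole change is `O=[C:6]1CN[CH2:5]1.C=[C:7]=[O:2]>>C=[C:7]1[O:2][C:6](=O)CN[CH2:5]1`. Read from the drawing, the ring bond C5-C6 breaks, C5-C7 forms and C6-O2 forms, so the four-membered ring of the ketone becomes the six-membered ring of `C=C1CNCC(=O)O1`.

How did the reasoning run from there? The forecaster reasoned that C7 would be the electrophilic site of the ketene. It pictured C5 moving toward that carbon with its electron pair while its old ring bond loosened. The opening of the small ring was expected to make the cleavage cheaper than in an open-chain ketone. The forecaster thought that the neighbouring amine nitrogen might ease the migration by donating some electron density. Even so, the forecaster judged that cutting a carbon-carbon single bond in one concerted reorganisation should still cost a good deal of energy. As to geometry, the forecaster expected the ring bond to be clearly stretched at the saddle point, and it expected the new carbon-carbon contact to be longer still because the migrating carbon should lag. With one bond breaking and another only partly made, the forecaster concluded that the transition state would be central.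

Now the questions can be put one at a time. Is the located structure a true saddle point, and what does it look like? The reacting atoms form a ring of four atoms there, and the frequency analysis shows a single imaginary frequency of 633i cm-1. How long is the breaking ring bond? It starts with C5-C6 at 1.54 Å at the reactant end of the path, and the optimised saddle point has C5-C6 at 2.05 Å at the transition state. On that distance, the forecast of 2.10 Å for C5-C6 is 0.05 Å longer than the calculated value and counts as a hit. What about the new carbon-carbon contact? In the same structure one finds C5-C7 at 2.04 Å, on its way to C5-C7 at 1.50 Å at the product end of the path. The blind forecast of 2.25 Å for C5-C7 at the transition state is 0.21 Å longer than the calculated value. The third distance completes the ring with C6-O2 at 2.09 Å.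

What does the climb cost? A convention is needed before any energy can be read: energies are given in electronic energy at ωB97M-V/def2-TZVP//B3LYP-D3(BJ)/def2-SVP in the gas phase, unless something else is named, and a barrier is counted from the complex of the two partners. The calculation gives a barrier in electronic energy above the complex of the two partners at ωB97M-V/def2-TZVP//B3LYP-D3(BJ)/def2-SVP in the gas phase that comes to 58.3 kcal/mol. For this height, the blind forecast of 34.0 kcal/mol for the barrier in electronic energy above the complex of the two partners at ωB97M-V/def2-TZVP//B3LYP-D3(BJ)/def2-SVP in the gas phase lies 24.3 kcal/mol under the calculated value. The other side of the path ends with a reaction energy in electronic energy between the minima at the two ends of the path at ωB97M-V/def2-TZVP//B3LYP-D3(BJ)/def2-SVP in the gas phase that comes to -36.6 kcal/mol.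

How far have the bonds come at the top? Lengths alone do not answer that, and a measure has to be named: the charges are IAO charges and the bond orders are of Wiberg's kind, in the IAO basis, at B3LYP-D3(BJ)/def2-SVP. By that measure C5-C6 has made 61% of its change in bond order at the transition state, while C5-C7 has made 39% of its change in bond order. For the carbon-oxygen contact, C6-O2 has made 20% of its change in bond order. Over all of them, the three forming and breaking bonds have made 40% of their change in bond order on average. Where the saddle point lies along the path is then the remaining question, and the blind forecast that the transition state would be central does not hold: the saddle point is early.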